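Which bonds change in this step, and what barrier does it have? In `CC(C)(C)[C:1](=[O:6])[N-:3][N+:8]#[C:7]c1ccccc1>>CC(C)(C)[c:1]1[o:6][c:7](-c2ccccc2)[n:8][n:3]1` a tert-butyl group sits on C1 and a phenyl group on C7, the two carbon atoms of the reacting chain. As drawn, from left to right, this step is a ring closure of an N-acyl nitrile imine to a 1,3,4-oxadiazole.

The reactant `CC(C)(C)[C:1](=[O:6])[N-:3][N+:8]#[C:7]c1ccccc1` is an open chain. C1 bears the tert-butyl group, has a double bond to the oxygen O6, and is joined by a single bond to N3. N3 carries the formal negative charge and is bonded to N8, which carries the formal positive charge. N8 is joined to C7 by a triple bond, and C7 bears the phenyl group. Counted along the chain, the atoms run O6, C1, N3, N8, C7, with the oxygen at one end and the phenyl-bearing carbon at the other. These two ends are the atoms that meet. The new bond C7-O6 forms, and it is the one bond of the step that forms as drawn. C1-O6 drops to a single bond, N3-C1 rises to a double bond, and C7-N8 changes from a triple bond to a double bond. The nitrogen-nitrogen bond is single in both drawings, no atom leaves and no hydrogen shifts. The product `CC(C)(C)c1nnc(-c2ccccc2)o1` has no formal charges and holds a new five-membered ring of two carbon, two nitrogen and one oxygen atoms, with the tert-butyl group on one ring carbon and the phenyl group on the other.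

On geometries from B3LYP-D3(BJ)/def2-SVP throughout: electronic energies in the gas phase, with barriers from the reactant at its lowest located minimum. This step's barrier reads 7.6 kcal/mol at B3LYP/def2-SVP and 6.4 kcal/mol at B3LYP-D3(BJ)/def2-SVP, a move by -1.2 kcal/mol. Of its class 49 steps are computed alike: for them that move has a median of -1.2 kcal/mol, and eight of ten lie between -1.3 kcal/mol and -0.9 kcal/mol: this step lies inside that span. Add the class's median to a barrier at B3LYP/def2-SVP: in eight of ten or more of these steps the sum lay within 0.3 kcal/mol of the barrier at B3LYP-D3(BJ)/def2-SVP; on a next step of the class allow for as much. For this step the sum is 6.4 kcal/mol and the barrier at B3LYP-D3(BJ)/def2-SVP 6.4 kcal/mol: 0.0 kcal/mol apart, within the allowance; taken as it is, the barrier at B3LYP/def2-SVP misses that at B3LYP-D3(BJ)/def2-SVP by 1.2 kcal/mol; this step is itself among the 49 steps counted.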